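A: Start from the drawing, `FC(F)(F)[C@@H:5]([CH:2]=[CH2:7])[O:8][C:9]#[N:3]`. C5 carries three things: the trifluoromethyl group, the vinyl unit made of C2 and C7, and O8 of the cyanate group. O8 is tied to C9, and C9 ends in N3.

B: And the product, `FC(F)(F)/[CH:5]=[CH:2]\[CH2:7][N:3]=[C:9]=[O:8]`, has N3 on C7.

A: Yes. N3-C7 forms and O8-C5 breaks. C5-C2 and O8-C9 rise to double bonds, C2-C7 drops to a single bond, and C9-N3 drops from a triple to a double bond. The reacting atoms make a ring of six atoms at the transition state.

B: What would one say about the height of it from the structures alone?

A: A forecaster reasoned that the cyanate group is a high-energy arrangement and that the isocyanate should be much more stable. It reasoned that the transition state should therefore come early and lie low. The trifluoromethyl group on C5 was expected to push the barrier up somewhat, since the forecaster pictured the allyl arm as slightly positive in the ring.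

B: And the energy of reaction?

A: The forecaster expected a strongly downhill step, because the new carbon-oxygen double bond should be strong. It thought that the new alkene would add some stability and that its cis arrangement would cost something.

B: Fix the convention, then.

A: For the energies, what follows is electronic energy at ωB97M-V/def2-TZVP on geometries from B3LYP-D3(BJ)/def2-SVP in the gas phase wherever nothing else is named, with each barrier counted from the reactant at its lowest located minimum. The saddle point stands as a 20.9 kcal/mol barrier in electronic energy above the reactant at its lowest located minimum at ωB97M-V/def2-TZVP//B3LYP-D3(BJ)/def2-SVP in the gas phase.

B: The height of the climb: the blind forecast of 24.0 kcal/mol for the barrier in electronic energy above the reactant at its lowest located minimum at ωB97M-V/def2-TZVP//B3LYP-D3(BJ)/def2-SVP in the gas phase lies 3.1 kcal/mol over the calculated value.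

A: The blind forecast of -21.0 kcal/mol for the reaction energy in electronic energy between the separate, relaxed molecules of the two sides at ωB97M-V/def2-TZVP//B3LYP-D3(BJ)/def2-SVP in the gas phase lies 7.2 kcal/mol over the calculated value.

B: Is there another starting point for the count?

A: There is. Following the path back from the saddle point leads to a 19.3 kcal/mol barrier in electronic energy above the minimum at the reactant end of the path at ωB97M-V/def2-TZVP//B3LYP-D3(BJ)/def2-SVP in the gas phase.

B: Now change the kind of energy.

A: With vibrations in their ground state, going from electronic energy to electronic energy with zero-point energy at B3LYP-D3(BJ)/def2-SVP in the gas phase moves the barrier, counted from the reactant at its lowest located minimum, by 0.6 kcal/mol, which counts as about the same. One step further, going from electronic energy to enthalpy at B3LYP-D3(BJ)/def2-SVP in the gas phase lowers the barrier, counted from the reactant at its lowest located minimum, by 1.2 kcal/mol.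

B: Remind me what comes next.

A: The free energy of activation is the difference in free energy between saddle point and starting minimum, the quantity that enters a rate expression.

B: In the harmonic treatment?

A: There the calculation has a 21.9 kcal/mol barrier in free energy (harmonic, 1 atm) above the reactant at its lowest located minimum at ωB97M-V/def2-TZVP//B3LYP-D3(BJ)/def2-SVP in the gas phase. At the other standard state the same saddle point is a 21.9 kcal/mol barrier in free energy (harmonic, 1 M) above the reactant at its lowest located minimum at ωB97M-V/def2-TZVP//B3LYP-D3(BJ)/def2-SVP in the gas phase.

B: And with the low modes handled separately?

A: That treatment yields a 21.2 kcal/mol barrier in free energy (low modes after Grimme, 1 atm) above the reactant at its lowest located minimum at ωB97M-V/def2-TZVP//B3LYP-D3(BJ)/def2-SVP in the gas phase.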